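Which bonds have to be made and broken in `C[BH-:9](C)[N+:1](c1cccc(Cl)c1)=[CH2:3]>>C[B:9](C)[N:1](c1cccc(Cl)c1)[CH3:3]`, and what does each side of this step look like?

The bond H9-C3 has to be made, and the bond B9-H9 has to be broken. The step drawn here, read from left to right, is a hydride shift from boron to carbon in the Lewis adduct of a borane and an imine. The step starts from the Lewis adduct of the borane and the imine, and the B-N bond stays; the saddle point and the path are computed here for that adduct alone, in the gas phase.

On the left stands one molecule with a formal charge on each of two neighbouring atoms. B9 carries the negative charge and has four neighbours: two methyl groups, H9 and N1. N1 carries the positive charge and has three neighbours: B9, C3 and a carbon of a benzene ring that bears a chlorine atom meta to N1. C3 is a methylene end with two hydrogens, joined to N1 by a double bond.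

On the right stands a neutral molecule with no formal charges. C3-N1 drops to a single bond. C3 is now a methyl carbon with three hydrogens, the former H9 among them. B9 has three neighbours: two methyl groups and N1.

The energies are electronic, in the gas phase; reaction energies are differences between the reactant and the product, each at its lowest located minimum; the two levels differ in how the energy is computed, not in the structures: the geometries are those of B3LYP-D3(BJ)/def2-SVP. For this step the calculation gives a reaction energy of -37.9 kcal/mol at B3LYP-D3(BJ)/def2-SVP and of -36.8 kcal/mol at B3LYP-D3(BJ)/def2-TZVP, a shift of +1.1 kcal/mol. Over 90 counted steps of this class, the same change of level shifts the reaction energy by +1.3 kcal/mol in the median, by +0.9 kcal/mol to +1.6 kcal/mol in eight of ten; among those counted, this step lies inside that span. As to a further step of the class, the reaction energy at B3LYP-D3(BJ)/def2-TZVP is estimated as the one at B3LYP-D3(BJ)/def2-SVP plus 1.3 kcal/mol, allowing 0.4 kcal/mol, that span's farthest reach from its median; such a margin covers the move from one level to the other and says nothing of the error left at the second. Worked on this step, -37.9 kcal/mol plus 1.3 kcal/mol makes -36.6 kcal/mol; the value computed at B3LYP-D3(BJ)/def2-TZVP is -36.8 kcal/mol; the difference, 0.2 kcal/mol, is inside the margin.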